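`C[CH:9](CN[CH:4]=[O:8])[NH2:5]`

What has to happen to C4-N5, C9-O8 and C9-N5 in `C[CH:9](CN[CH:4]=[O:8])[NH2:5]>>C[CH:9]1CN[CH:4]([NH2:5])[O:8]1`? C4-N5 forms, C9-O8 forms and C9-N5 breaks, while C4-O8 drops to a single bond. The steps of its class are taken from two public data sets and computed anew: those in which the same pattern of bonds between the same elements forms, breaks and changes in order.

What is the reactant? The molecule `C[CH:9]([NH2:5])CN[CH:4]=[O:8]` is an open chain that carries no ring. Its formamide group stands at one end: C4 bears one hydrogen, a double bond to O8 and a single bond to the chain nitrogen. That nitrogen bears one hydrogen and joins C4 to a methylene group, and the methylene group is joined to C9.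

What sits on C9? Four groups: one hydrogen, a methyl group, the methylene group of the chain and N5, a primary amino group with two hydrogens. C9 is a saturated carbon, and C4 is the carbonyl carbon.

Which atoms change partners? N5 passes from C9 to C4, and O8 stays on C4 and takes C9 as a second neighbour. The methyl group, the methylene group and the chain nitrogen keep their bonds. Every hydrogen stays on its atom: N5 bears two in both structures, C4 and C9 one each.

What shape do the reacting atoms take? C4, N5, C9 and O8 are the reacting atoms, and at the saddle point they form a ring of four atoms.

What is new in the product? The molecule `C[CH:9]1CN[CH:4]([NH2:5])[O:8]1` holds a ring of five atoms: O8, C9, the methylene carbon, the nitrogen and C4. C4 now bears the amino group N5, O8, the ring nitrogen and one hydrogen, all by single bonds. C9 bears O8 in place of N5.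

Barriers from the minimum at the reactant end of the path, in electronic energy, in the gas phase, on geometries optimised at B3LYP-D3(BJ)/def2-SVP. Between M06-2X/def2-TZVP and ωB97M-V/def2-TZVP this step's barrier moves by -3.3 kcal/mol: from 89.7 kcal/mol to 86.4 kcal/mol. The 96 steps of its class computed alike show -0.6 kcal/mol in the median for that change, eight of ten between -2.4 kcal/mol and +0.5 kcal/mol: this step lies under the lower end of that span. A next step of this class computed alike: its barrier at M06-2X/def2-TZVP plus the class's median, give or take 1.8 kcal/mol, is what to expect at ωB97M-V/def2-TZVP: it held in eight of ten or more of these steps. This step's own sum, 89.1 kcal/mol, misses its barrier at ωB97M-V/def2-TZVP by 2.7 kcal/mol: more than the allowance; with nothing added the two barriers lie 3.3 kcal/mol apart; this step is itself among the 96 steps counted.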